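`[CH:2]#[N+:5][O-:8].CC(C)(C)[C:1](c1ncco1)=[S:9]>>CC(C)(C)[C@:1]1(c2ncco2)[O:8][N:5]=[CH:2][S:9]1`

`Br[C:2]#[N+:5][O-:8].CC(C)(C)[C:1](c1ncco1)=[S:9]>>CC(C)(C)[C@@:1]1(c2ncco2)[O:8][N:5]=[C:2](Br)[S:9]1`

Taken from left to right as drawn, the one reaction is a 1,3-dipolar cycloaddition of a nitrile oxide to a thiocarbonyl group and so is the other.

One group separates the two drawings: the hydrogen member has a hydrogen atom on C2, the bromo member a bromine atom there. On the left-hand side of each reaction stand two molecules. One is the nitrile oxide, a chain of C2, N5 and O8, with C2 triple-bonded to N5, a positive charge on N5 and a negative charge on O8. The other is the thiocarbonyl partner: C1 is double-bonded to S9 and carries a tert-butyl group and a ring of five atoms, which holds one nitrogen and one oxygen and is joined to C1 through the carbon between those two. On the right-hand side of each reaction stands one molecule, with a new ring of five atoms: C1, O8, N5, C2 and S9. Two bonds are new, C2-S9 and O8-C1. S9-C1 drops to a single bond. C2-N5, triple on the left-hand side, is double on the right-hand side. The charges on N5 and O8 are gone. No pair of atoms bonded on the left-hand side has lost its bond altogether. The changed group sits on an atom whose bonds change, on both sides: on the left-hand side it stands at the end of the chain, bonded to C2 alone; on the right-hand side C2 is a ring atom between N5 and S9, and the group is the one substituent there.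

Structures are not part of the comparison: reactants and products are the gas-phase ones in both media; the reaction energies compared are electronic ones, from the single level B3LYP-D3(BJ)/def2-SVP; right-hand side less left-hand side, taken between the separate, relaxed molecules of the two sides: that is either member's reaction energy; a difference of 1.0 kcal/mol or less is too close to call; above that, the lower reaction energy is the more negative or less positive one.

The reaction energies in the gas phase are -37.7 kcal/mol (the hydrogen member) and -43.0 kcal/mol (the bromo member): the bromo member is lower in reaction energy by 5.3 kcal/mol.

In a conductor-like polarizable continuum model of toluene, -36.5 kcal/mol is computed as the reaction energy of the hydrogen member, -41.7 kcal/mol as that of the bromo member: a difference of 5.2 kcal/mol, and the bromo member lies lower.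

The bromo member's reaction energy less the hydrogen member's equals the energy of an exchange on paper, in which the bromo member's reaction runs forwards and the hydrogen member's backwards.

As the medium changes, the hydrogen member's reaction energy shifts by +1.2 kcal/mol, the bromo member's by +1.3 kcal/mol; with its sign, the difference is -5.3 kcal/mol before and -5.2 kcal/mol after the change, 0.1 kcal/mol apart.

Within the class (83 counted pairs from 59 reactions), the median sizes are 1.0 kcal/mol for the shift of a reaction energy and 0.1 kcal/mol for the change of a difference; in eight pairs out of ten the change stays at 0.5 kcal/mol or less; a lower member can be named in the gas phase in 55 pairs: in the conductor-like model of toluene the same member is lower in 53, the other in none, and the call is too close in 2; this pair was itself counted.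

If a further pair from the class is to be judged, the difference in the gas phase serves as the estimate in the conductor-like model of toluene, to within 0.5 kcal/mol eight times out of ten; the lower member stays the lower in 53 of 55 pairs that can be ranked; for a single reaction energy the median shift is 1.0 kcal/mol, two times the difference's 0.1 kcal/mol or more; the 0.5 kcal/mol reflects how the differences scatter, not how accurate the continuum model is.

Held against that rule, this pair's difference changes by 0.1 kcal/mol, within the rule's 0.5 kcal/mol; in the gas phase as in the conductor-like model of toluene, the lower reaction energy belongs to the bromo member.

How often such an estimate holds was counted on some computed cases of the class; for further cases it may hold less often.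

B3LYP-D3(BJ)/def2-SVP puts the gas-phase reaction energies too high: on the same geometries ωB97M-V/def2-TZVP gives -45.6 kcal/mol for the hydrogen member and -52.1 kcal/mol for the bromo member.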